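`C=C[C:8](C(=O)OC)=[N+:9]=[N-:6].N#CC[C:4]#[CH:1]`

What does exchanging the group on C4 of the alkyne do to its ring-forming step with the diazo ester `C=CC(=[N+]=[N-])C(=O)OC`?

The single change is that group: the cyanomethyl member uses the alkyne `C#CCC#N`, the difluoromethyl member uses the alkyne `C#CC(F)F`, and nothing else differs. The step as drawn for the difluoromethyl member is `C=C[C:8](C(=O)OC)=[N+:9]=[N-:6].FC(F)[C:4]#[CH:1]>>C=C[C@:8]1(C(=O)OC)[N:9]=[N:6][CH:1]=[C:4]1C(F)F`. Two bonds form: C8-C4 joins the diazo carbon to the alkyne carbon that bears the varied group, and N6-C1 joins the terminal nitrogen to the alkyne carbon that bears hydrogen. The change therefore sits directly on an atom that gains a bond, and C1 lies one atom further from it. The product `C=C[C@]1(C(=O)OC)N=NC=C1C(F)F` has a five-membered ring.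

Three questions are open. How high is the barrier in each member? What happens at C4 and C1 at each transition state? Where does each step end?

Start with the barrier. Unless the sentence names something else, read every energy as electronic energy at ωB97M-V/def2-TZVP on geometries from B3LYP-D3(BJ)/def2-SVP in the gas phase and every barrier as measured from the separated molecules. From the cyanomethyl member to the difluoromethyl member the barrier in electronic energy above the separated molecules at ωB97M-V/def2-TZVP//B3LYP-D3(BJ)/def2-SVP in the gas phase goes down by 1.5 kcal/mol, from 19.1 kcal/mol to 17.6 kcal/mol.

Now the transition states. The bond orders are of Wiberg's kind, in the IAO basis and the charges are IAO charges, at B3LYP-D3(BJ)/def2-SVP. The bond at the changed carbon is C8-C4, and its partner is N6-C1. Which of the two has come further in each member? At the transition state of the cyanomethyl member, N6-C1 and C8-C4 are about equally far along. For the other member, N6-C1 and C8-C4 are about equally far along at the transition state of the difluoromethyl member. As for the position along the path, the transition state is early in both members. Setting the members side by side at the atoms of the diazo ester and the new bonds, the two members are about the same in the C8-C4 distance, the N6-C1 distance, the charge on C8 and the charge on N6, all at the transition state.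

The alkyne carbons remain to be compared. At the carbon that bears the varied group, the charge on C4 at the transition state of the difluoromethyl member, -0.10 e, is more negative than that at the transition state of the cyanomethyl member, -0.05 e. At the terminal carbon, the charge on C1 at the transition state of the cyanomethyl member, -0.21 e, is more negative than that at the transition state of the difluoromethyl member, -0.18 e.

Where does each step end? In the ring product, the reaction energy in electronic energy between the separate, relaxed molecules of the two sides at ωB97M-V/def2-TZVP//B3LYP-D3(BJ)/def2-SVP in the gas phase for the cyanomethyl member, -44.7 kcal/mol, is higher than that for the difluoromethyl member, -45.8 kcal/mol.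

Finally, the barriers can be read once more on the geometry's own footing: the barrier in electronic energy above the separated molecules at B3LYP-D3(BJ)/def2-SVP in the gas phase for the cyanomethyl member, 13.8 kcal/mol, is higher than that for the difluoromethyl member, 12.4 kcal/mol.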